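Drawn structures first: `C1CN(C(=O)N1C(=O)C(C)(C)C)[C:9](/[CH:3]=[CH:6]/c1cc(OC)c(c(OC)c1)OC)=O.O(C(=O)C[S-:4])C>>CC(C(=O)N1C(N(/[C:9](=[CH:3]/[C@@H:6](c2cc(OC)c(c(c2)OC)OC)[S:4]CC(OC)=O)[O-])CC1)=O)(C)C`. In kind, the step is a conjugate addition of a thiolate to an unsaturated carbonyl compound.

Reading the substrate: C6 carries the trimethoxyphenyl ring, and C3 links C6 to the carbonyl carbon C9. C9 is bonded to a nitrogen of a five-membered ring that holds a second carbonyl, and the other ring nitrogen carries a pivaloyl group. In the thiolate, the negatively charged S4 sits on a methylene group next to a methyl ester. In the product, C6-S4 forms, C6-C3 becomes a single bond, C3-C9 rises to a double bond and the bond from C9 to its oxygen drops to a single bond. The negative charge is drawn on the oxygen on C9.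

The forecaster saw the drawings, the changing bonds, the method and the questions, but no number. The forecaster reasoned that the second carbonyl on the nitrogen should activate the acceptor, and that the pivaloyl group should withdraw further electron density. It thought that weaker nitrogen donation into C9 should help the enolate hold its charge. On the other side, attack at C6 was expected to sacrifice the conjugation of the trimethoxyphenyl group. The ester group was expected to tame the thiolate slightly. The forecaster pictured the partners bound by electrostatic contacts in the gas phase, and it expected some reorganization of them at the saddle point. It reasoned that charge delocalization should hold the barrier down. For the transition state, the forecaster reasoned that C6-S4 should stay stretched well beyond a finished carbon-sulfur bond. It argued that the large radius and diffuse charge of sulfur should favour an extended separation.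

On to the energies: the measure is gas-phase electronic energy, from the complex of both partners. Energies and coordinates are those of a neural network potential, OrbMol v2. The potential imitates ωB97M-V/def2-TZVPD. Energies and geometries both include a correction from a small network taught on like steps at the potential's target DFT level.

The step comes out with a reaction energy of -5.9 kcal/mol, from start to end of the path. The saddle point carries a 1.9 kcal/mol barrier. The blind guess of 7.0 kcal/mol for the barrier lies 5.1 kcal/mol over the calculated value. The start is one located arrangement of the partners, in one conformer, which need not be the lowest.

Next, the bonds. Wiberg bond orders and charges are from GFN2-xTB. The two carbon-carbon bonds appear as C6-C3 with a bond order of 1.49 at the transition state and C3-C9 with a bond order of 1.22. The new bond stands at C6-S4 with a bond order of 0.31. On the charge side, the substrate has taken up electron density at the transition state, and the thioglycolate thiolate has given up electron density at the transition state.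

Last, the distance at sulfur. The finished bond comes in as C6-S4 measuring 1.89 Å at the product end. The saddle point has C6-S4 at 2.54 Å. The guess of 2.40 Å for C6-S4 is 0.14 Å shorter than the calculated value. One barrier of the step, forward or back, is near the error of the method. The saddle point lies below the separated partners.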